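A: Take `C[Si](C)(C)[C:9]1=[CH:11][C@H:3]2[N:7]=[N:2][C@:5]1(C)[N:8]=[N:4]2>>C[Si](C)(C)[c:9]1[c:5](C)[n:2][n:7][cH:3][cH:11]1.[N:4]#[N:8]`. On the left, C5 carries a methyl group and is bonded to C9, and C9 carries the trimethylsilyl group. C3, the other bridgehead, carries one hydrogen and is bonded to C11.

B: What joins C3 and C5?

A: Three bridges of two atoms each: N2 and N7, N4 and N8, C9 and C11. Each pair is drawn with a double bond.

B: Which bonds have to go?

A: C5-N8 and N4-C3 break. N4 and N8 leave as dinitrogen, and a six-membered ring of C5, N2, N7, C3, C11 and C9 stays behind, with the methyl group and the trimethylsilyl group on neighbouring carbons.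

A: The step drawn here, read from left to right, is a retro-Diels-Alder loss of dinitrogen from the bicyclic adduct of an azine and an alkyne.

B: Where do the structures of the path come from?

A: The saddle point and the minima on both sides were optimised at B3LYP-D3(BJ)/def2-SVP. Every other level here is a single point on those geometries.

B: Then two things are open. How high does the saddle point stand above the reactant, and how far does that number differ from level to level?

A: The setting, unless another is named: electronic energy, B3LYP-D3(BJ)/def2-SVP, the gas phase, with a barrier measured from the reactant at its lowest located minimum. In the calculation, the step has a barrier that comes to 1.3 kcal/mol above the reactant at its lowest located minimum, in electronic energy at B3LYP-D3(BJ)/def2-SVP in the gas phase.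

B: And the single points, one at a time?

A: They begin with a barrier that comes to 1.7 kcal/mol above the reactant at its lowest located minimum, in electronic energy at M06-2X/def2-TZVP//B3LYP-D3(BJ)/def2-SVP in the gas phase. Next stands a barrier that comes to 2.1 kcal/mol above the reactant at its lowest located minimum, in electronic energy at ωB97M-V/def2-TZVP//B3LYP-D3(BJ)/def2-SVP in the gas phase. The third single point carries a barrier that comes to 2.4 kcal/mol above the reactant at its lowest located minimum, in electronic energy at ωB97X-D/6-311+G(d,p)//B3LYP-D3(BJ)/def2-SVP in the gas phase.

B: What about the two ends of the path, with dinitrogen counted as a separate molecule?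

A: The step has a reaction energy that comes to -56.0 kcal/mol between the separate, relaxed molecules of the two sides, in electronic energy at B3LYP-D3(BJ)/def2-SVP in the gas phase. The single points begin with a reaction energy that comes to -60.0 kcal/mol between the separate, relaxed molecules of the two sides, in electronic energy at M06-2X/def2-TZVP//B3LYP-D3(BJ)/def2-SVP in the gas phase. Next stands a reaction energy that comes to -58.2 kcal/mol between the separate, relaxed molecules of the two sides, in electronic energy at ωB97M-V/def2-TZVP//B3LYP-D3(BJ)/def2-SVP in the gas phase. The third carries a reaction energy that comes to -57.9 kcal/mol between the separate, relaxed molecules of the two sides, in electronic energy at ωB97X-D/6-311+G(d,p)//B3LYP-D3(BJ)/def2-SVP in the gas phase.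

B: Back to the saddle point. What is the shift for each single point, taken in the same sequence?

A: For the first, with B3LYP-D3(BJ)/def2-SVP as the reference, M06-2X/def2-TZVP//B3LYP-D3(BJ)/def2-SVP moves the barrier, counted from the reactant at its lowest located minimum, by no more than 0.4 kcal/mol, in electronic energy in the gas phase: the two values count as about the same. For the second, with B3LYP-D3(BJ)/def2-SVP as the reference, ωB97M-V/def2-TZVP//B3LYP-D3(BJ)/def2-SVP moves the barrier, counted from the reactant at its lowest located minimum, by no more than 0.8 kcal/mol, in electronic energy in the gas phase: the two values count as about the same.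

B: And the third?

A: Here, with B3LYP-D3(BJ)/def2-SVP as the reference, ωB97X-D/6-311+G(d,p)//B3LYP-D3(BJ)/def2-SVP gives a barrier, counted from the reactant at its lowest located minimum, that is 1.1 kcal/mol higher, in electronic energy in the gas phase.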